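`[CH3:1][OH:8].FC[CH:6]=[O:5]>>[CH2:1]=[O:8].FC[CH2:6][OH:5]`

`[CH3:1][OH:8].COc1cccc(C[CH:6]=[O:5])c1>>[CH2:1]=[O:8].COc1cccc(C[CH2:6][OH:5])c1`

As drawn, from left to right, either reaction is an uncatalysed transfer of two hydrogens from an alcohol to a carbonyl group.

Same in both: methanol is the hydrogen source, and an aldehyde takes the hydrogens. In methanol, C1 carries H1 and O8 carries H8. In the aldehyde, C6 and O5 make up the carbonyl group, and C6 also bears one hydrogen of its own and an unlabelled methylene carbon. The bond changes are shared by the fluoro member and the 3-methoxyphenyl member: H1-C1 and O8-H8 break, H1-C6 and H8-O5 form, C1-O8 rises to a double bond, and C6-O5 drops to a single bond. The one difference is the group on that methylene carbon. The fluoro member has a fluorine atom there. The 3-methoxyphenyl member has a benzene ring there, attached through one ring carbon, with a methoxy group meta to that attachment. In each member the changed group sits on the carbon next to C6, an atom with no bond drawn as forming or breaking. Methanol ends as formaldehyde in both. The aldehyde ends as a primary alcohol, with C6 bearing the former H1 and a hydroxyl group made of O5 and the former H8, and the changed group untouched on its methylene carbon.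

Both levels use one set of geometries, optimised at B3LYP-D3(BJ)/def2-SVP; both members' barriers are counted from the separated molecules; every barrier below is an electronic energy in the gas phase; two barriers that lie 1.0 kcal/mol or less apart count as too close to call.

For the fluoro member the barrier at B3LYP-D3(BJ)/def2-SVP is 19.6 kcal/mol, for the 3-methoxyphenyl member it is 21.3 kcal/mol; the fluoro member's is the lower by 1.7 kcal/mol.

At B3LYP-D3(BJ)/def2-TZVP the calculation gives 25.0 kcal/mol for the fluoro member and 26.2 kcal/mol for the 3-methoxyphenyl member: the two lie 1.2 kcal/mol apart, and the fluoro member has the lower barrier.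

Between B3LYP-D3(BJ)/def2-SVP and B3LYP-D3(BJ)/def2-TZVP the two barriers move by +5.4 kcal/mol (the fluoro member) and +4.9 kcal/mol (the 3-methoxyphenyl member); the gap between the two, counted as the 3-methoxyphenyl member's barrier less the fluoro member's, changes from +1.7 kcal/mol to +1.2 kcal/mol, by 0.5 kcal/mol.

Across 250 counted pairs of 226 reactions in this class, by size, the median move is 5.5 kcal/mol for a barrier and 0.4 kcal/mol for a gap, and eight gaps of ten move by 0.8 kcal/mol or less; where the gap is called at B3LYP-D3(BJ)/def2-SVP, in 136 pairs, the order holds at B3LYP-D3(BJ)/def2-TZVP in 104, turns in none and is too close to call in 32; this pair is one of those counted.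

Should a further pair of this class come up, the gap at B3LYP-D3(BJ)/def2-SVP stands for the gap at B3LYP-D3(BJ)/def2-TZVP, give or take 0.8 kcal/mol in eight cases of ten; the barriers themselves move at least twice as far: 5.5 kcal/mol in the median against 0.4 kcal/mol; none of these numbers says how accurate either level is.

Worked on this pair: a move of 0.5 kcal/mol, within the allowance of 0.8 kcal/mol; and the order stands: the lower barrier is the fluoro member's at B3LYP-D3(BJ)/def2-SVP and at B3LYP-D3(BJ)/def2-TZVP.

How often such an estimate holds was counted on some computed cases of the class; for further cases it may hold less often.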